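`Clc1ccc[c:5]([C:8](=[O:7])[N-:9][Cl:6])c1`

The nitrogen N9 of this anion carries the negative charge and the chlorine Cl6, and it is also bonded to the carbonyl carbon C8. C8 bears the oxygen O7 and the ring carbon C5. A second chlorine sits on the ring, meta to C5, and stays in place on both sides of the drawing. The step as drawn is `Clc1ccc[c:5]([C:8](=[O:7])[N-:9][Cl:6])c1>>Clc1ccc[c:5]([N:9]=[C:8]=[O:7])c1.[Cl-:6]`.

The step drawn here, read from left to right, is a Hofmann rearrangement of an N-haloamide anion to an isocyanate and a halide ion.

What changes between the two sides? C5-N9 forms, C5-C8 breaks and N9-Cl6 breaks, and C8-N9 rises to a double bond. The ring moves from carbon to nitrogen, and the chlorine on nitrogen leaves as chloride.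

What should such a step cost? The forecaster reasoned that N9 would turn electron-poor as N9-Cl6 stretched and that this would pull the ring across. It expected the ring's pi system to bridge C8 and N9 in the transition state. The forecaster judged that the ring chlorine would weaken that bridge and leave the migration open. The forecaster concluded that the barrier would lie below that of a simple alkyl migration. For the whole step, the forecaster reasoned that C5-C8 and N9-Cl6 would be weak bonds traded for a strong carbon-nitrogen bond in a stabilised isocyanate, though it was mistaken about C5-C8, which is a strong aryl-carbonyl bond. It expected the charge to end on a well-solvated chloride and the step to run clearly downhill.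

How high does the barrier stand? Energies are given in electronic energy at ωB97M-V/def2-TZVP//B3LYP-D3(BJ)/ma-def2-SVP (with p functions on hydrogen) in a conductor-like polarizable continuum model of water, unless something else is named, and a barrier is counted from the reactant at its lowest located minimum; the geometries were optimised in that medium too. The calculation finds a 23.2 kcal/mol barrier in electronic energy above the reactant at its lowest located minimum at ωB97M-V/def2-TZVP//B3LYP-D3(BJ)/ma-def2-SVP (with p functions on hydrogen) in a conductor-like polarizable continuum model of water.

The blind forecast of 22.0 kcal/mol for the barrier in electronic energy above the reactant at its lowest located minimum at ωB97M-V/def2-TZVP//B3LYP-D3(BJ)/ma-def2-SVP (with p functions on hydrogen) in a conductor-like polarizable continuum model of water was 1.2 kcal/mol too low, which counts as a hit.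

From where else can the climb be counted? The minimum at the reactant end of the path is a starting point of its own. Counted from there, the path has a 23.2 kcal/mol barrier in electronic energy above the minimum at the reactant end of the path at ωB97M-V/def2-TZVP//B3LYP-D3(BJ)/ma-def2-SVP (with p functions on hydrogen) in a conductor-like polarizable continuum model of water.

How does the number depend on the method? With the saddle point and the minima on both sides kept as optimised at B3LYP-D3(BJ)/ma-def2-SVP (with p functions on hydrogen), the barrier in electronic energy above the reactant at its lowest located minimum in a conductor-like polarizable continuum model of water comes to 15.6 kcal/mol at B3LYP-D3(BJ)/ma-def2-SVP (with p functions on hydrogen), 23.8 kcal/mol at M06-2X/def2-TZVP, 21.9 kcal/mol at ωB97X-D/def2-TZVP and 23.2 kcal/mol at ωB97M-V/def2-TZVP.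

And how much of the barrier depends on the medium? Going from the gas phase to a conductor-like polarizable continuum model of dichloromethane at B3LYP-D3(BJ)/ma-def2-SVP (with p functions on hydrogen), both on the geometries optimised in a conductor-like polarizable continuum model of water, in electronic energy, lowers the barrier, counted from the reactant at its lowest located minimum, by 6.9 kcal/mol. In a second comparison, going from the gas phase to a conductor-like polarizable continuum model of acetonitrile at B3LYP-D3(BJ)/ma-def2-SVP (with p functions on hydrogen), both on the geometries optimised in a conductor-like polarizable continuum model of water, in electronic energy, lowers the barrier, counted from the reactant at its lowest located minimum, by 8.0 kcal/mol. In a third, going from the gas phase to a conductor-like polarizable continuum model of water at B3LYP-D3(BJ)/ma-def2-SVP (with p functions on hydrogen), both on the geometries optimised in a conductor-like polarizable continuum model of water, in electronic energy, lowers the barrier, counted from the reactant at its lowest located minimum, by 8.2 kcal/mol.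

Where does the step lead? The two ends of the path show a reaction energy of -36.8 kcal/mol in electronic energy between the minima at the two ends of the path at ωB97M-V/def2-TZVP//B3LYP-D3(BJ)/ma-def2-SVP (with p functions on hydrogen) in a conductor-like polarizable continuum model of water. The geometry's own method shows a reaction energy of -45.3 kcal/mol in electronic energy between the minima at the two ends of the path at B3LYP-D3(BJ)/ma-def2-SVP (with p functions on hydrogen) in a conductor-like polarizable continuum model of water. The separate molecules show a reaction energy of -34.4 kcal/mol in electronic energy between the separate, relaxed molecules of the two sides at ωB97M-V/def2-TZVP//B3LYP-D3(BJ)/ma-def2-SVP (with p functions on hydrogen) in a conductor-like polarizable continuum model of water.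

The blind forecast of -30.0 kcal/mol for the reaction energy in electronic energy between the separate, relaxed molecules of the two sides at ωB97M-V/def2-TZVP//B3LYP-D3(BJ)/ma-def2-SVP (with p functions on hydrogen) in a conductor-like polarizable continuum model of water was 4.4 kcal/mol too high.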